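How high is the barrier of this step, and how long are the two changing bonds at its transition state: `[cH:8]1[c:2](c(C/C=C(\C)CCC(OC)=O)c(O)[c:3]2[c:4]1C(=O)N(CCO)C2)[O:10][CH2:6][CH:1]=[CH2:9]>>[CH:1](=[CH2:6])[CH2:9][C@H:8]1[C:4]2C(=O)N(CCO)C[C:3]=2C(=C([C:2]1=[O:10])C/C=C(/CCC(OC)=O)C)O`?

On seeing the structures, the forecaster reasoned that the ring would lose its benzene character, and that this loss should push the barrier up.

The step is a Claisen rearrangement of an allyl aryl ether.

Let us read the drawing together. In the reactant, O10 joins ring carbon C2 to C6 of the allyl group, and C1 and C9 share that group's double bond. In the product, C8 carries a hydrogen and the allyl group, bound through C9, and O10 is a carbonyl oxygen on C2. So C9-C8 forms and C6-O10 breaks. C1-C6 rises to a double bond and C9-C1 falls to a single bond. O10-C2 rises to a double bond, C4-C3 rises to a double bond, and C2-C8 and C8-C4 drop to single bonds.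

Now back to the forecaster's estimate. C8 carries only a hydrogen in the reactant. The forecaster concluded that the forming bond would pay no extra price at that carbon. The forecaster argued that the carbonyl on C4 should lower the barrier slightly, since the new dienone would stay conjugated with it. The hydroxyl group and the alkyl chain should have only a modest effect. The forecaster expected the fused lactam ring to take back part of that gain, because it would force the C4-C3 double bond into that ring. The forecaster expected no help at the ether oxygen in the gas phase, and it reasoned that the barrier would sit close to that of the parent ether. The forecaster pictured a somewhat loose transition state, with bond breaking at C6-O10 somewhat further on than bond making at C9-C8. The forecaster guessed a length for each of these two bonds from that picture.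

Now we can turn to the numbers. For the energies, barriers count from the minimum on the reactant side, in gas-phase electronic energy. Energies and geometries were computed with a neural network potential, OrbMol v2.

The step comes with a reaction energy of 6.2 kcal/mol, from the first minimum to the last. The calculation gives the step a 37.8 kcal/mol barrier. The blind forecast of 36.0 kcal/mol for the barrier came out 1.8 kcal/mol too low. The barrier rests on one initial conformer.

Next, the structure of the saddle point. For what follows, GFN2-xTB gave the bond orders, of Wiberg's kind. The two bonds drawn as forming and breaking show a C9-C8 bond order of 0.34 in the transition structure and a C6-O10 bond order of 0.35. The allyl fragment has a C1-C6 bond order of 1.46 and a C9-C1 bond order of 1.48. Between the oxygen and the ring stands an O10-C2 bond order of 1.41. Within the ring we find a C2-C8 bond order of 1.21, a C8-C4 bond order of 1.24 and a C4-C3 bond order of 1.48.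

Then the lengths you asked about. The breaking bond shows C6-O10 at 1.43 Å at the start of the path and C6-O10 at 2.04 Å at the saddle point. The guess of 2.25 Å for C6-O10 lay 0.21 Å too long. The forming bond shows C9-C8 measuring 1.56 Å at the product end of the path and C9-C8 at 2.17 Å in the transition state. The forecast of 2.35 Å for C9-C8 ended up 0.18 Å too long. The potential mimics ωB97M-V/def2-TZVPD. The energy of the saddle point was lowered by three tenths of a kcal/mol, to agree with DFT on like steps.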